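Question: describe the path of the step `C[c:1]1[n:3][n:2][cH:7][n:8][n:11]1.c1ccc(C[CH:4]=[CH2:5])cc1>>C[C@@:1]12[N:3]=[N:2][C@@H:7]([N:8]=[N:11]1)[C@@H:4](Cc1ccccc1)[CH2:5]2` from the reactant end to the product end, and say how high its barrier is.

The ring of `C[c:1]1[n:3][n:2][cH:7][n:8][n:11]1` has six atoms, four of them nitrogen and two of them carbon. C1 carries the methyl group, and its ring neighbours are N3 and N11. C7 carries a hydrogen, and its ring neighbours are N2 and N8. C1 and C7 stand opposite each other in the ring, with the pair N3 and N2 on one side and the pair N11 and N8 on the other. In `c1ccc(C[CH:4]=[CH2:5])cc1` the double bond joins C4 and C5. C4 carries a hydrogen and the benzyl group, and C5 is a methylene end with two hydrogens.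

The step drawn here, read from left to right, is a Diels-Alder reaction of an azine with an alkene or allene.

Two bonds form in the drawn step, C1-C5 and C7-C4. The drawn product is `C[C@@:1]12[N:3]=[N:2][C@@H:7]([N:8]=[N:11]1)[C@@H:4](Cc1ccccc1)[CH2:5]2`. There C5 is bonded to C1, the carbon with the methyl group, and C4, with its benzyl group, is bonded to C7, the carbon with the hydrogen. C5-C4 drops to a single bond. N3-N2 and N11-N8 each rise to a double bond, and C1-N3, C1-N11, N2-C7 and N8-C7 each drop to a single bond. C1 and C7 are then joined by three bridges of two atoms each: N3 and N2, N11 and N8, C5 and C4.

What remains open is how the energy runs along this path and how the new bonds stand on it. For the calculation, the level is B3LYP-D3(BJ)/def2-SVP in the gas phase, the energies are given in electronic energy and a barrier is counted from the complex of the two partners, unless something else is named. For the bonds, the bond orders are of Wiberg's kind, in the IAO basis and the charges are IAO charges.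

The atoms to look at are C1 and C5, and C7 and C4. 26% into the stretch of the path in which the bonds change, the electronic energy at B3LYP-D3(BJ)/def2-SVP in the gas phase stands at 10.5 kcal/mol above the complex of the two partners; C1-C5 is 2.41 Å long (bond order 0.13), C7-C4 is 2.46 Å long (0.12).

Where does the transition state lie? 53% of the stretch of the path in which the bonds change lies before the transition state.

How high is the barrier for closing C1-C5 and C7-C4? The calculation gives a 15.5 kcal/mol barrier at B3LYP-D3(BJ)/def2-SVP in the gas phase, in electronic energy, above the complex of the two partners. Beside it stands an 18.2 kcal/mol barrier at ωB97M-V/def2-TZVP//B3LYP-D3(BJ)/def2-SVP in the gas phase, in electronic energy, above the complex of the two partners.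

How far have the bond changes come at the transition state? Judged by how far the bond changes have come at the transition state, 39% on average (under 40% early, over 60% late), the transition state is early; the per cent of the stretch says where it lies on the way, which is another measure. The path has a single stage.

Back to C1 and C5, and to C7 and C4, on the far side of the transition state. 98% into the stretch of the path in which the bonds change, the electronic energy at B3LYP-D3(BJ)/def2-SVP in the gas phase stands at 11.2 kcal/mol below the complex of the two partners; C1-C5 is 1.65 Å long (bond order 0.89), C7-C4 is 1.70 Å long (0.86). The path goes on beyond the point at 98% of that stretch: the energy there is still 5.5 kcal/mol above the minimum at the product end of the path. The step has a reaction energy of -16.7 kcal/mol at B3LYP-D3(BJ)/def2-SVP in the gas phase, in electronic energy, between the minima at the two ends of the path.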